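Let us put on the board what the forecaster could see, and what it could not. It had the two drawn structures, the list of bonds that change, the method and the medium. It had no energy, no distance and no bond order from any calculation.

The reactant is `C/[N:7]=[C:9](/C)[C:8](=O)[CH2:5]C`, an open chain. C8 is a carbonyl carbon, bonded to C9 and to the methylene carbon C5 of an ethyl group. C9 carries a methyl group and is drawn with a double bond to N7, which carries a methyl group of its own. The product is `C[N:7]1[C:8](=O)[C:9]1(C)[CH2:5]C`. There N7, C8 and C9 make a ring of three atoms, the carbonyl oxygen is still on C8, and the ethyl group stands on C9. Setting the two pictures side by side, C5-C8 breaks, C5-C9 forms, and C8-N7 forms. C9-N7 drops to a single bond. The four reacting atoms, C5, C8, C9 and N7, form a ring of four at the saddle point.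

Now the reasoning from the structures alone. The forecaster pictured the migrating carbon as a bridge above the two carbons, and it thought that this carbon would be only partly bonded to each. It reasoned that a neutral alkyl shift should be costly, since no cationic centre would pull the group across. It judged that the imine nitrogen would be only a weak nucleophile for the ring closure. The forecaster reasoned that a primary alkyl group would have no lone pair and no pi system to support the bridge. The forecaster argued that the small ring of the product should be high in energy, and that the conjugation of carbonyl and imine would be given up. From this it expected a step that costs energy and hence a transition state close to the product in character. For the bridge it expected an almost symmetric arrangement, with the two carbon-carbon distances close to each other. For the barrier it expected a high value, fed by the awkward bridge and by the costly ring.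

What do we find at the saddle point? We begin with geometry. The calculation gives lengths of 2.05 Å for C5-C9 and 2.35 Å for C8-N7 and 2.20 Å for C5-C8 at the transition state. For the bonding we need a convention: the charges are IAO charges and the bond orders are of Wiberg's kind, in the IAO basis, at B3LYP-D3(BJ)/def2-SVP on the data set's geometries. With that, the calculation gives a bond order of 0.31 for C5-C8 at the transition state and a bond order of 0.38 for C5-C9, and for the ring closure a bond order of 0.28 for C8-N7. The former double bond shows a bond order of 1.48 for C9-N7. On how far each has come: C5-C8 has made 68% of its change in bond order, and C5-C9 has made 38% of its change in bond order. For the nitrogen we read that C8-N7 has made 22% of its change in bond order. Over the set, the three forming and breaking bonds have made 43% of their change in bond order on average.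

Now we need energies, and a word on their convention: what follows is electronic energy at B3LYP-D3/TZVP in the gas phase wherever nothing else is named, with each barrier counted from the reactant as the data set optimised it on its own. The energies are the RGD1 data set's own, at B3LYP-D3/TZVP; the set assigned the saddle point to this reaction with a trained classifier and reports no path followed from it at a DFT level; bond orders and charges are ours, at B3LYP-D3(BJ)/def2-SVP on the data set's geometries. The calculation gives a 73.0 kcal/mol barrier in electronic energy at B3LYP-D3/TZVP in the gas phase (above the reactant as the data set optimised it on its own). Between the two sides it gives a reaction energy of 15.9 kcal/mol in electronic energy at B3LYP-D3/TZVP in the gas phase (between the molecules of the two sides, each as the data set optimised it on its own). For the way back from the three-membered ring it gives a reverse barrier of 57.2 kcal/mol in electronic energy at B3LYP-D3/TZVP in the gas phase (above the product as the data set optimised it on its own).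

We go through the guesses one at a time. On the forming bond of the bridge: the blind forecast of 2.10 Å for C5-C9 at the transition state came out 0.05 Å too long, which counts as a hit. On the breaking bond of the bridge: the forecast of 2.05 Å for C5-C8 came out 0.15 Å too short, which counts as a hit. On the character of the saddle point: the blind forecast that the transition state would be late does not hold: the transition state is central. On the height of the climb: the blind forecast of 58.0 kcal/mol for the barrier in electronic energy at B3LYP-D3/TZVP in the gas phase (above the reactant as the data set optimised it on its own) came out 15.0 kcal/mol too low.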